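Read the drawings first. One alkyne, `c1cc([C:2]#[CH:6])ccn1`, has a pyridine ring on C2 and a bare hydrogen on C6. It meets two azides: `N#CC[N:8]=[N+:1]=[N-:7]`, with a cyanomethyl group on N8, and `FC(F)(F)c1ccc([N:8]=[N+:1]=[N-:7])cc1`, with a 4-(trifluoromethyl)phenyl group on N8. Drawn out, the cyanomethyl case is `N#CC[N:8]=[N+:1]=[N-:7].c1cc([C:2]#[CH:6])ccn1>>N#CC[n:8]1[n:1][n:7][c:2](-c2ccncc2)[cH:6]1`. In both reactions N8 forms a bond to C6 and N7 forms a bond to C2. Each product carries a new five-membered ring with three nitrogens and two carbons.

The one change stands directly on a reacting atom, N8. The cyanomethyl group ties it to a saturated carbon that holds the cyano group. The 4-(trifluoromethyl)phenyl group ties it straight to a benzene ring, with the trifluoromethyl group para to N8.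

The forecaster reasoned that conjugation with the ring would make the aryl azide a better acceptor toward the alkyne. It expected the trifluoromethyl group to sharpen that acceptor character. The forecaster thought the cyano group would act only inductively through one saturated carbon, and that the alkyl azide would pay a somewhat larger distortion cost. The forecaster concluded that the 4-(trifluoromethyl)phenyl member would have the lower barrier, and it guessed a size for the gap.

What follows is electronic energy at ωB97M-V/def2-TZVP on geometries from B3LYP-D3(BJ)/def2-SVP in the gas phase, with each barrier counted from the separated molecules, wherever nothing else is named. The blind forecast that the 4-(trifluoromethyl)phenyl member would have the lower barrier does not hold: the barrier in electronic energy above the separated molecules at ωB97M-V/def2-TZVP//B3LYP-D3(BJ)/def2-SVP in the gas phase for the cyanomethyl member, 19.5 kcal/mol, is lower than that for the 4-(trifluoromethyl)phenyl member, 20.6 kcal/mol. As for the size of the gap, the blind forecast of 1.5 kcal/mol for the gap by which the 4-(trifluoromethyl)phenyl member would lie below the other, both barriers taken in electronic energy above the separated molecules at ωB97M-V/def2-TZVP//B3LYP-D3(BJ)/def2-SVP in the gas phase, came out 2.6 kcal/mol too large. With the 4-(trifluoromethyl)phenyl group on N8, the barrier in electronic energy above the separated molecules at ωB97M-V/def2-TZVP//B3LYP-D3(BJ)/def2-SVP in the gas phase of the 4-(trifluoromethyl)phenyl member lies 1.1 kcal/mol above that of the cyanomethyl member.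

Now to the transition states, starting at N8, the atom that carries the change. The bond to ask about there is N8-C6. By bond order is meant the Wiberg bond order in the IAO basis, at B3LYP-D3(BJ)/def2-SVP. Across the pair, the two members are about the same in the N8-C6 distance, the share of its change in bond order that N8-C6 has made and the share of its change in bond order that N7-C2 has made, all at the transition state. The optimised structures have N8-C6 at 2.15 Å and N7-C2 at 2.26 Å at the transition state of the cyanomethyl member, beside N8-C6 at 2.17 Å and N7-C2 at 2.21 Å at the transition state of the 4-(trifluoromethyl)phenyl member. At the other end of the azide the bond is N7-C2, and N7-C2 at the transition state of the 4-(trifluoromethyl)phenyl member, 2.21 Å, is shorter than that bond at the transition state of the cyanomethyl member, 2.26 Å. At the transition state of the cyanomethyl member, N8-C6 and N7-C2 are about equally far along, and N8-C6 and N7-C2 are about equally far along at the transition state of the 4-(trifluoromethyl)phenyl member. The transition state is early in both members.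

The step ends in the drawn products, where the reaction energy in electronic energy between the separate, relaxed molecules of the two sides at ωB97M-V/def2-TZVP//B3LYP-D3(BJ)/def2-SVP in the gas phase for the cyanomethyl member, -74.5 kcal/mol, is lower than that for the 4-(trifluoromethyl)phenyl member, -72.2 kcal/mol. The geometry calculations carry barriers of their own, and the barrier in electronic energy above the separated molecules at B3LYP-D3(BJ)/def2-SVP in the gas phase for the cyanomethyl member, 14.1 kcal/mol, and that for the 4-(trifluoromethyl)phenyl member, 15.1 kcal/mol, are about the same.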